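`COC[C:1]1=[CH:11][C@@:5]2(C)[N:7]=[N:8][C@@H:4]1[N:9]=[N:10]2`

Which bonds have to be broken, and which made? Find C5-N10 and N9-C4 in the step as drawn: `COC[C:1]1=[CH:11][C@@:5]2(C)[N:7]=[N:8][C@@H:4]1[N:9]=[N:10]2>>COC[c:1]1[cH:4][n:8][n:7][c:5](C)[cH:11]1.[N:9]#[N:10]`. As drawn, from left to right, this step is a retro-Diels-Alder loss of dinitrogen from the bicyclic adduct of an azine and an alkyne.

What do you have on the left? One bicyclic molecule, with C4 and C5 as its bridgeheads and three bridges of two atoms each between them: C1 and C11, N7 and N8, N9 and N10. What sits at those atoms? C5 carries a methyl group and C4 a hydrogen. C1, bonded to C4, carries the methoxymethyl group, and C11, bonded to C5, carries a hydrogen.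

And on the right? Two molecules. One is dinitrogen, built from N9 and N10. The other is a pyridazine, a six-membered ring of four carbons and two adjacent nitrogens.

Now the bonds. C5-N10 and N9-C4 are gone on the product side, and no pair of atoms is newly joined. N10-N9, double on the left, is triple on the right. C5-N7, C5-C11, C4-N8 and C4-C1, single on the left, gain double-bond character in the pyridazine. N8-N7, double on the left, is a ring bond of the pyridazine.

The comparison is of electronic energies in the gas phase; a reaction energy is the difference between the separate, relaxed molecules of the two sides; only the level of the energy changes: the geometries are those of B3LYP-D3(BJ)/def2-SVP. From B3LYP/def2-SVP to B3LYP-D3(BJ)/def2-SVP this step's reaction energy goes from -64.5 kcal/mol to -58.2 kcal/mol: the reaction energy shifts by +6.3 kcal/mol. Over 44 counted steps of this class, the median shift is +5.1 kcal/mol and eight of ten fall between +5.0 kcal/mol and +5.3 kcal/mol; this step is among those counted and lies over that span. Given a further step of the class, its reaction energy at B3LYP/def2-SVP plus 5.1 kcal/mol stands for the one at B3LYP-D3(BJ)/def2-SVP; the margin is 0.2 kcal/mol, as far as that span reaches from the median; that margin is on the change of level alone. This step by the rule: -64.5 kcal/mol plus 5.1 kcal/mol comes to -59.4 kcal/mol; at B3LYP-D3(BJ)/def2-SVP the calculation gives -58.2 kcal/mol, 1.2 kcal/mol away, outside the margin.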